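`[N-:2]=[N+:1]=[O:4].C[C:5]#[C:7]Cc1ccccc1`

Look at the ring in which the bonds change: at the saddle point of this reaction, five reacting atoms, N2, N1, O4, C7 and C5, form it. You can read them off the drawing: `[N-:2]=[N+:1]=[O:4].C[C:5]#[C:7]Cc1ccccc1>>C[c:5]1[n:2][n:1][o:4][c:7]1Cc1ccccc1`.

As drawn, from left to right, this step is a 1,3-dipolar cycloaddition of nitrous oxide to an alkyne.

What do you have on the left? One molecule is nitrous oxide, `[N-:2]=[N+:1]=[O:4]`, a chain of three atoms: N2 at one end with a formal negative charge, N1 in the middle with a formal positive charge, and O4 at the other end, with a double bond on each side of N1. The other molecule is `C[C:5]#[C:7]Cc1ccccc1`, whose triple bond joins C5 and C7. What sits on those two carbons? C5 bears a methyl group, and C7 bears a benzyl group, a methylene carrying a phenyl ring.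

Which bonds change? O4-C7 forms and N2-C5 forms. O4-N1 drops to a single bond, and C7-C5 drops to a double bond. And what is new on the right? In `C[c:5]1[n:2][n:1][o:4][c:7]1Cc1ccccc1` you find a new five-membered ring, in which C5 bears the methyl group and C7 the benzyl group.

The two barriers told here count from the separated molecules; in this class two molecules meet at the saddle point; all at B3LYP-D3(BJ)/def2-SVP in the gas phase, the geometries and harmonic frequencies too.

Vibrations keep half a quantum each even at absolute zero: the zero-point energy; its change on the way to the saddle point goes into the barrier.

A barrier of 24.0 kcal/mol with zero-point energy stands beside this step's electronic barrier of 23.3 kcal/mol: the correction is +0.7 kcal/mol.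

119 steps of the class are counted: their median correction is +0.6 kcal/mol, and four of five run from +0.5 kcal/mol to +0.7 kcal/mol; this step's correction lies at the upper end of that range.

Add 0.6 kcal/mol to a further step's electronic barrier to estimate its barrier with zero-point energy; of the class's counted steps at least four in five lay within the margin, 0.1 kcal/mol.

For this step the sum is 23.9 kcal/mol, the computed barrier 24.0 kcal/mol: a gap of 0.1 kcal/mol, inside the margin.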